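`[CH3:7][OH:9].CC(C)C[N:3]=[CH2:8]>>[CH2:7]=[O:9].CC(C)C[NH:3][CH3:8]`

`[CH3:7][OH:9].Fc1ccccc1[N:3]=[CH2:8]>>[CH2:7]=[O:9].Fc1ccccc1[NH:3][CH3:8]`

The pair shown is made of two reactions of a single class: from left to right as drawn, an uncatalysed transfer of two hydrogens from an alcohol to an imine each time.

The single change between the two structures is the group on N3: an isobutyl group in the isobutyl member, a 2-fluorophenyl group in the 2-fluorophenyl member. On the left-hand side of each reaction stand methanol, with C7 bonded to O9, and an imine whose methylene end, C8, is double-bonded to N3. On the right-hand side stand formaldehyde, built from C7 and O9, and a secondary amine in which C8 is a methyl carbon on N3. In both reactions the right-hand side has two bonds that the left-hand side lacks, H7-C8 and H9-N3. Two bonds are gone, H7-C7 and O9-H9. C7-O9 rises to a double bond, and C8-N3 drops to a single bond. The varied group is bonded directly to N3, an atom whose bonds change, and it stands there on both sides of each reaction. In the isobutyl member, N3 holds the methylene carbon of the group, and the branch point is the next carbon along. In the 2-fluorophenyl member, N3 holds a ring carbon, and the fluorine stands on the ring carbon next to that one.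

Reaction energies are ranked with their signs, the more negative being the lower, and not ranked at 1.0 kcal/mol or less apart; one definition serves both members: right-hand side less left-hand side, taken between the separate, relaxed molecules of the two sides; structures are not part of the comparison: reactants and products are the gas-phase ones in both media; neither the kind of energy nor the level changes: each number is an electronic reaction energy at B3LYP-D3(BJ)/def2-SVP.

The reaction energies in the gas phase are -4.4 kcal/mol (the isobutyl member) and -10.9 kcal/mol (the 2-fluorophenyl member); the 2-fluorophenyl member's reaction energy is the lower of the two, by 6.5 kcal/mol.

Taken in a conductor-like polarizable continuum model of acetonitrile, the reaction energy is -3.2 kcal/mol in the isobutyl member's case and -10.4 kcal/mol in the 2-fluorophenyl member's: the 2-fluorophenyl member is lower in reaction energy by 7.2 kcal/mol.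

Run the 2-fluorophenyl member's reaction forwards and the isobutyl member's backwards, on paper: the energy of that exchange is the 2-fluorophenyl member's reaction energy less the isobutyl member's.

The isobutyl member's reaction energy shifts by +1.2 kcal/mol between the gas phase and the conductor-like model of acetonitrile; the 2-fluorophenyl member's shifts by +0.5 kcal/mol; with its sign, the difference is -6.5 kcal/mol before and -7.2 kcal/mol after the change, 0.7 kcal/mol apart.

The count for this class covers 133 pairs built from 123 reactions: a reaction energy shifts by 0.6 kcal/mol in the median, a difference by 0.5 kcal/mol (sizes only); eight in ten differences change by 1.0 kcal/mol at most; for the 91 pairs that can be ranked in the gas phase, the ranking in the conductor-like model of acetonitrile is the same in 89, reversed in none and too close to call in 2; this pair is part of that count.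

If the pair is a new one of this class, the difference in the gas phase serves as the estimate in the conductor-like model of acetonitrile, to within 1.0 kcal/mol eight times out of ten; the lower member stays the lower in 89 of 91 pairs that can be ranked; one reaction energy alone shifts by 0.6 kcal/mol in the median, more than the 0.5 kcal/mol of a difference but short of double; the 1.0 kcal/mol reflects how the differences scatter, not how accurate the continuum model is.

In this pair the difference changes by 0.7 kcal/mol, within the rule's 1.0 kcal/mol; in the gas phase as in the conductor-like model of acetonitrile, the lower reaction energy belongs to the 2-fluorophenyl member.

How often such an estimate holds was counted on some computed cases of the class; for further cases it may hold less often.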